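How far along its path does the saddle point lie when carbon dioxide leaves this ring, `COc1cccc([C:1]2=[CH:4][CH2:9][C:7](=O)[O:6][C@H:8]2C)c1>>COc1cccc(/[C:1]([CH:4]=[CH2:9])=[CH:8]/C)c1.O=[C:7]=[O:6]`?

Start with the bonds that have to break, C9-C7 and C8-O6. No new bond joins two atoms that were apart in the reactant, so the rest of the change lies in the order of bonds already there. As drawn, from left to right, this step is a retro-hetero-Diels-Alder loss of carbon dioxide from a 3,6-dihydro-2-pyranone to a diene.

Now read the reactant atom by atom, `COc1cccc([C:1]2=[CH:4][CH2:9][C:7](=O)[O:6][C@H:8]2C)c1`. Its ring has six atoms: C1, C4, C9, C7, O6 and C8. C1 and C4 share the one carbon-carbon double bond of the ring. C9 is a methylene carbon that stands between C4 and the carbonyl carbon C7. C7 carries its carbonyl oxygen outside the ring and is also bonded to the ring oxygen O6. O6 links C7 to C8, and C8 is bonded to C1, which completes the ring.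

Then the groups. C1 bears the aryl group, a benzene ring with a methoxy group meta to the point of attachment. C8 bears a methyl group and one hydrogen, and it is the stereocentre of the molecule. C4 bears one hydrogen, C9 two, and C7 none. The aryl group therefore stands on one end of the ring double bond, right next to the carbon that bears the methyl group.

The two breaking bonds flank O6-C7 on one side of the ring. On the other side, the chain from C9 to C8 runs through C4 and C1. When C9-C7 and C8-O6 break, C7 keeps its carbonyl oxygen and O6-C7 rises to a double bond, which gives `O=C=O`. The four carbons of the chain remain joined as the diene `[CH2:9]=[CH:4]/[C:1](=[CH:8]\C)c1cccc(OC)c1`. In it, C9-C4 rises to a double bond, C1-C8 rises to a double bond, and C4-C1 drops to a single bond. C9 ends as a terminal methylene carbon. The aryl group sits on an inner carbon of the diene and the methyl group on an outer one. The stereocentre at C8 is gone in the product. That makes two bonds broken and four changed in order, and one molecule becomes two.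

Energies are electronic, at B3LYP-D3(BJ)/def2-SVP in the gas phase, counted from the minimum at the reactant end of the path; how far a bond has come means the share made of its change in Wiberg bond order between the path's two ends. 44.6 kcal/mol up to the saddle point, +3.0 kcal/mol from end to end of the path. The saddle point in numbers: C9-C7 1.80 Å (bond order 0.58) and C8-O6 2.22 Å (bond order 0.24). There the two breaking bonds have come 56% of their way on the mean; in its class, 409 steps computed alike, the median is 53% and eight of ten lie between 50% and 56%: this step lies at the upper edge of that span, within a point of its end. Of these steps the half with a reaction energy of -0.4 kcal/mol or under has its saddle points at a median of 53%, the other half at 54%: within a point of each other: in this class the two halves do not part; this step is of the half with the higher reaction energies. Three classes, computed alike and ordered by their median reaction energies, each with that median and, behind it, the median of how far the bonds have come at its saddle points: a Diels-Alder reaction, 3,848 steps: -34.9 kcal/mol, 35%; a Claisen-type [3,3]-sigmatropic rearrangement of an allyl vinyl or allyl aryl ether, sulfide or amine, 2,117 steps: -16.3 kcal/mol, 44%; this step's class, 409 steps: -0.4 kcal/mol, 53%. In 0 of every 100 steps of this step's class the bond that stands in C9-C7's place is further along at the saddle point than the one in C8-O6's, in 100 the other way round; in 0 the two are level or no call can be made; in this step C8-O6 is the further along. On a next step of this step's class allow for 3 points to either side of the class's median: eight of ten or more of its steps lie within that.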